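Note to self, groups at the reacting atoms as drawn in `[cH:4]1[cH:6][n:1][n:2][cH:7][n:5]1.C[C:11](C1CC1)=[CH2:3]>>C[C@:11]1(C2CC2)[C@H:6]2[CH:4]=[N:5][C@H:7]([N:2]=[N:1]2)[CH2:3]1`: C11 carries a methyl group and a cyclopropyl ring, C3 is a bare methylene end, and C6 and C7 each carry one hydrogen and no other substituent. The step drawn here, read from left to right, is a Diels-Alder reaction of an azine with an alkene.

The azine is `[cH:4]1[cH:6][n:1][n:2][cH:7][n:5]1`, a triazine. Its ring runs C4, C6, N1, N2, C7, N5 and back to C4, with nothing on it beyond the three ring hydrogens. N1 and N2 are neighbours, and N5 stands alone between C7 and C4. C6 and C7 lie opposite each other across the ring: C6 has C4 and N1 as neighbours, C7 has N2 and N5. The alkene is `C[C:11](C1CC1)=[CH2:3]`, with the disubstituted carbon C11 and the methylene end C3 joined by the C11-C3 double bond. The cyclopropyl ring hangs on C11, and none of its bonds changes.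

Two bonds form: C6-C11 joins the disubstituted alkene carbon to the ring carbon next to N1, and C7-C3 joins the methylene end to the ring carbon between N2 and N5. C11-C3 drops to a single bond. In the azine ring, C6-N1, N2-C7, C4-C6 and C7-N5 each drop to a single bond, while N1-N2 and C4-N5 each rise to a double bond. No bond breaks in this step as drawn.

The product is `C[C@:11]1(C2CC2)[C@H:6]2[CH:4]=[N:5][C@H:7]([N:2]=[N:1]2)[CH2:3]1`, a bicycle with C6 and C7 as bridgeheads, each bearing its hydrogen. Three bridges of two atoms link them: the azo unit N1-N2, the imine unit C4-N5, and the new saturated link C11-C3. C11 is now a quaternary carbon, and C3 is a ring methylene.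

The geometries come from B3LYP-D3(BJ)/def2-SVP; the barriers, electronic energies in the gas phase, count from the separated molecules. From B3LYP-D3(BJ)/def2-SVP to B3LYP-D3(BJ)/def2-TZVP this step's barrier goes from 15.3 kcal/mol to 19.4 kcal/mol: by +4.1 kcal/mol. The 221 steps of its class computed alike show +4.3 kcal/mol in the median for that change, eight of ten between +3.6 kcal/mol and +5.5 kcal/mol: this step lies inside that span. Add the class's median to a barrier at B3LYP-D3(BJ)/def2-SVP: in eight of ten or more of these steps the sum lay within 1.2 kcal/mol of the barrier at B3LYP-D3(BJ)/def2-TZVP; on a next step of the class allow for as much. Held against this step: the sum, 19.6 kcal/mol, lies 0.2 kcal/mol from the barrier at B3LYP-D3(BJ)/def2-TZVP, 19.4 kcal/mol: inside the allowance.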